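`COC(=O)[C@:1]12[C@@H](C=O)[C@@H](C)[C@H:3]([CH:4]=[N:5]1)[N:6]=[N:2]2`

Which groups sit on the reacting atoms? C1 carries the ester group and is bonded to N5, to N2 and to the ring carbon that bears the aldehyde group. C3 carries a hydrogen and is bonded to C4, to N6 and to the ring carbon that bears the methyl group. C4 also carries a hydrogen and stands between C3 and N5, joined to N5 by a double bond. N2 and N6 are joined by a double bond too, and they bridge C1 and C3.

What do the structures say must change? The step as drawn runs `COC(=O)[C@:1]12[C@@H](C=O)[C@@H](C)[C@H:3]([CH:4]=[N:5]1)[N:6]=[N:2]2>>COC(=O)[C:1]1=[N:5][CH:4]=[CH:3][C@H](C)[C@@H]1C=O.[N:6]#[N:2]`. As drawn, from left to right, this step is a retro-Diels-Alder loss of dinitrogen from the bicyclic adduct of an azine and an alkene. Two bonds break, C1-N2 and N6-C3, and N2 and N6 leave as dinitrogen. In the ring that stays, C1-N5 rises to a double bond, C3-C4 rises to a double bond and C4-N5 drops to a single bond; in the dinitrogen that leaves, N2-N6 rises to a triple bond.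

What should happen, judging from the drawing alone? The forecaster expected a single transition state with no intermediate. The forecaster reasoned that the loss of dinitrogen would release a great deal of energy. It expected an early transition state from that push. The forecaster argued that the ester group and N5 would stabilize a center at C1 better than C4 would stabilize one at C3. It expected C1-N2 to lengthen ahead of N6-C3. The forecaster reasoned that the same push and the weak carbon-nitrogen bonds next to the azo unit should fix the height of the barrier.

The setting, unless another is named: electronic energy, B3LYP-D3(BJ)/def2-SVP, the gas phase, with a barrier measured from the minimum at the reactant end of the path. Bond orders are Wiberg bond orders in the IAO basis and charges are IAO charges.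

How many stages does the path have? The blind forecast that the path would run in one stage holds: the path has a single stage.

Where do the two breaking bonds stand on the climb? Take C1-N2 and N6-C3: at 25% of the stretch of the path in which the bonds change, the electronic energy at B3LYP-D3(BJ)/def2-SVP in the gas phase is 6.2 kcal/mol above the minimum at the reactant end of the path, with C1-N2 at 1.88 Å (bond order 0.54), N6-C3 at 1.73 Å (0.66).

Where does the transition state lie? 26% of the stretch of the path in which the bonds change lies before the transition state. The blind forecast that the transition state would be early holds: early or late is judged here by the bond orders: on average the two breaking bonds have come 38% of their way at the transition state (early under 40%, late over 60%), which makes it early; the place on the way, in per cent of the stretch, is a second measure.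

Do C1-N2 and N6-C3 change together or one after the other? C1-N2 reaches half of its change at 31% of the stretch of the path in which the bonds change, and N6-C3 reaches half of its change at 37% of that stretch. The blind forecast that C1-N2 would change before N6-C3 along the path has the numbers leaning in its favor: they put C1-N2 ahead, though not by enough on every measure for a firm call.

How high is the barrier? The climb comes out as a 10.7 kcal/mol barrier above the minimum at the reactant end of the path, in electronic energy at ωB97M-V/def2-TZVP//B3LYP-D3(BJ)/def2-SVP in the gas phase. The path's own figure is a 6.3 kcal/mol barrier above the minimum at the reactant end of the path, in electronic energy at B3LYP-D3(BJ)/def2-SVP in the gas phase. The blind forecast of 17.0 kcal/mol for the barrier in electronic energy above the minimum at the reactant end of the path at B3LYP-D3(BJ)/def2-SVP in the gas phase turned out 10.7 kcal/mol too high.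

What remains of C1-N2 and N6-C3 beyond the transition state? At 76% of the stretch of the path in which the bonds change, the electronic energy at B3LYP-D3(BJ)/def2-SVP in the gas phase is 14.8 kcal/mol below the minimum at the reactant end of the path, with C1-N2 at 2.34 Å (bond order 0.09), N6-C3 at 2.31 Å (0.11).

The path goes on beyond the point at 76% of that stretch: the energy there is still 22.4 kcal/mol above the minimum at the product end of the path. The calculation gives a reaction energy that comes to -37.2 kcal/mol between the minima at the two ends of the path, in electronic energy at B3LYP-D3(BJ)/def2-SVP in the gas phase.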